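`c1ccc([C:5]#[N+:8][S-:1])cc1.C[C:7]#[C:3]C`

A phenyl ring sits on C5 and a methyl group on each of C7 and C3 in the reaction as drawn, `c1ccc([C:5]#[N+:8][S-:1])cc1.C[C:7]#[C:3]C>>C[c:7]1[c:5](-c2ccccc2)[n:8][s:1][c:3]1C`. As drawn, from left to right, this step is a 1,3-dipolar cycloaddition of a nitrile sulfide to an alkyne. The nitrile sulfide is a chain of three atoms, C5, N8 and S1, with a triple bond between C5 and N8 and a single bond between N8 and S1. The terminal S1 carries a formal negative charge, and the central N8 carries a formal positive charge. The alkyne is a chain of four carbons, with its triple bond between C7 and C3 and a methyl group at each end. Two bonds form: C5-C7 joins the carbon end of the nitrile sulfide to one alkyne carbon, and S1-C3 joins its sulfur end to the other. The product contains a five-membered ring of S1, N8, C5, C7 and C3. In a Kekulé drawing of that product, C5-N8 and C7-C3 are double bonds, each of them triple in its reactant. The product carries no formal charge on N8 or S1. One level serves throughout, B3LYP-D3(BJ)/def2-SVP, and the energies are electronic; the structures are the gas-phase ones throughout, and a solvent model is laid on them in single-point calculations; each barrier stands above the separated molecules. In the gas phase this step's barrier is 11.5 kcal/mol; in a conductor-like polarizable continuum model of acetonitrile it is 13.9 kcal/mol; that makes a shift of +2.4 kcal/mol. Across the 413 steps counted in this class, eight of ten shifts lie from +1.9 kcal/mol to +3.8 kcal/mol, around a median of +2.5 kcal/mol; this step, itself counted, lies within that span. As for a further step of this class, the barrier in the gas phase plus 2.5 kcal/mol serves as the estimate of the one in the conductor-like model of acetonitrile; the margin on that is 1.3 kcal/mol (so far does the span reach from its median); the margin tells how well the one medium's barrier can stand in for the other's, nothing on the continuum model's accuracy; with 1.3 kcal/mol of margin on 2.5 kcal/mol, eight cases of ten share the sign of the shift, while its size runs from +1.9 kcal/mol to +3.8 kcal/mol. On the present step 11.5 kcal/mol plus 2.5 kcal/mol comes out at 14.0 kcal/mol; in the conductor-like model of acetonitrile the calculation finds 13.9 kcal/mol, so that 0.1 kcal/mol lies between the two, inside the margin; without the 2.5 kcal/mol of the rule the gap is 2.4 kcal/mol.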